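`COC/[CH:2]=[CH:9]/[CH:1]=[CH:6]/C.FC(F)C[CH:7]=[O:4]`

I start with the ring of six reacting atoms at the saddle point of this step, C2, C9, C1, C6, C7 and O4, and I write the step down as drawn: `COC/[CH:2]=[CH:9]/[CH:1]=[CH:6]/C.FC(F)C[CH:7]=[O:4]>>COC[C@H:2]1[CH:9]=[CH:1][C@@H:6](C)[C@H:7](CC(F)F)[O:4]1`.

I read the left side atom by atom. C2 carries the methoxymethyl group. C6 carries the methyl group. C9 and C1 link those two ends. In the aldehyde, C7 is double-bonded to O4, and C7 carries the difluoroethyl group.

As drawn, from left to right, this step is a hetero-Diels-Alder reaction of a diene with a heterodienophile.

Now I commit to the bonds. C6-C7 forms. C2-O4 forms. C7-O4 drops to a single bond. C9-C2 drops to a single bond, and so does C6-C1. C1-C9 rises to a double bond. The product is a six-membered ring with O4 in it. The transition state is exo.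

Next I pin down the geometries. The saddle point and the minima on both sides were optimised at B3LYP-D3(BJ)/def2-SVP in the gas phase. Every other level here is a single point on those geometries.

That leaves me three questions. How high is the barrier at each level? What is the reaction energy at each level? How far does each barrier lie from the one at the geometry's own level?

I fix my convention now: energies are given in electronic energy at B3LYP-D3(BJ)/def2-SVP in the gas phase and a barrier is counted from the separated molecules, unless something else is named.

I begin at home, where the calculation gives a 16.2 kcal/mol barrier at B3LYP-D3(BJ)/def2-SVP in the gas phase, in electronic energy, above the separated molecules. I keep each number tied to its level from here on. The single points open with a 26.0 kcal/mol barrier at B3LYP/6-31G(d)//B3LYP-D3(BJ)/def2-SVP in the gas phase, in electronic energy, above the separated molecules. Then comes a 27.2 kcal/mol barrier at B3LYP/def2-SVP//B3LYP-D3(BJ)/def2-SVP in the gas phase, in electronic energy, above the separated molecules. I move to the next name on my list and write down a 19.8 kcal/mol barrier at PBE0-D3(BJ)/def2-TZVP//B3LYP-D3(BJ)/def2-SVP in the gas phase, in electronic energy, above the separated molecules. The list closes with a 24.9 kcal/mol barrier at ωB97X-D/def2-TZVP//B3LYP-D3(BJ)/def2-SVP in the gas phase, in electronic energy, above the separated molecules.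

Now I turn to the far end of the step, and I keep the same order. At home I note a reaction energy of -28.2 kcal/mol at B3LYP-D3(BJ)/def2-SVP in the gas phase, in electronic energy, between the separate, relaxed molecules of the two sides. The single points start with a reaction energy of -19.6 kcal/mol at B3LYP/6-31G(d)//B3LYP-D3(BJ)/def2-SVP in the gas phase, in electronic energy, between the separate, relaxed molecules of the two sides. Then I have a reaction energy of -19.6 kcal/mol at B3LYP/def2-SVP//B3LYP-D3(BJ)/def2-SVP in the gas phase, in electronic energy, between the separate, relaxed molecules of the two sides. Next I record a reaction energy of -30.2 kcal/mol at PBE0-D3(BJ)/def2-TZVP//B3LYP-D3(BJ)/def2-SVP in the gas phase, in electronic energy, between the separate, relaxed molecules of the two sides. My last entry here is a reaction energy of -27.5 kcal/mol at ωB97X-D/def2-TZVP//B3LYP-D3(BJ)/def2-SVP in the gas phase, in electronic energy, between the separate, relaxed molecules of the two sides.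

That leaves the third question, and I go through the levels once more in that order. From B3LYP-D3(BJ)/def2-SVP to B3LYP/6-31G(d)//B3LYP-D3(BJ)/def2-SVP the barrier, counted from the separated molecules, rises by 9.8 kcal/mol; both barriers are in electronic energy in the gas phase. I take the dispersion term next: at B3LYP-D3(BJ)/def2-SVP, in electronic energy, the D3(BJ) dispersion term lowers the barrier, counted from the separated molecules, by 11.0 kcal/mol. Then, from B3LYP-D3(BJ)/def2-SVP to PBE0-D3(BJ)/def2-TZVP//B3LYP-D3(BJ)/def2-SVP the barrier, counted from the separated molecules, rises by 3.6 kcal/mol; both barriers are in electronic energy in the gas phase. And finally, from B3LYP-D3(BJ)/def2-SVP to ωB97X-D/def2-TZVP//B3LYP-D3(BJ)/def2-SVP the barrier, counted from the separated molecules, rises by 8.7 kcal/mol; both barriers are in electronic energy in the gas phase.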